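Notes on one step, for later use. The bonds to make and break in `C[CH:4](C)C[CH3:9].[H]/[N:6]=[N:8]/N>>C[C:4]1(C)C[CH2:9]1.N[NH:8][NH2:6]`, read off the labels: C4-C9 forms, N8-H4 forms, N6-H9 forms, C4-H4 breaks, C9-H9 breaks, and N8-N6 drops to a single bond. So the alkane `[CH3:9]C[CH:4](C)C` hands over two hydrogens, H4 from C4 and H9 from C9, and `[H]/[N:6]=[N:8]/N` takes one on each end of its double bond. N8 is the nitrogen that carries the amino group; N6 is the one that already carries a hydrogen. The carbon side ends as `C[C:4]1(C)C[CH2:9]1`, with C4 and C9 in a three-membered ring. The nitrogen side ends as `NNN`, a chain of three nitrogens joined by single bonds.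

At the saddle point the reacting atoms form a ring of six atoms: C4, H4, N8, N6, H9 and C9. That saddle point and the minima on both sides were optimised at B3LYP-D3(BJ)/def2-SVP. Every other level in these notes is a single point on those geometries.

What is open: how high is the barrier at the level of the geometries, what is the reaction energy there, and how far does each number differ at the other levels? One convention for everything below: energies are given in electronic energy at B3LYP-D3(BJ)/def2-SVP in the gas phase, unless something else is named, and a barrier is counted from the separated molecules.

Start with the level of the geometries. The step as drawn has an 87.5 kcal/mol barrier in electronic energy above the separated molecules at B3LYP-D3(BJ)/def2-SVP in the gas phase. For the whole step the calculation finds a 30.2 kcal/mol reaction energy in electronic energy between the separate, relaxed molecules of the two sides at B3LYP-D3(BJ)/def2-SVP in the gas phase.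

Next, keep the basis set of the geometries and go to the first single point. Here the step has a 94.3 kcal/mol barrier in electronic energy above the separated molecules at B3LYP/def2-SVP//B3LYP-D3(BJ)/def2-SVP in the gas phase. Over the whole step this single point brings a 29.9 kcal/mol reaction energy in electronic energy between the separate, relaxed molecules of the two sides at B3LYP/def2-SVP//B3LYP-D3(BJ)/def2-SVP in the gas phase. Set against B3LYP-D3(BJ)/def2-SVP, B3LYP/def2-SVP//B3LYP-D3(BJ)/def2-SVP raises the barrier, counted from the separated molecules, by 6.9 kcal/mol, both in electronic energy in the gas phase.

Two further single points remain, each with a different functional and a different basis set from those of the geometries. Take the first of the two now. The step comes out with a 98.0 kcal/mol barrier in electronic energy above the separated molecules at M06-2X/def2-TZVP//B3LYP-D3(BJ)/def2-SVP in the gas phase. Over the whole step the result is a 22.8 kcal/mol reaction energy in electronic energy between the separate, relaxed molecules of the two sides at M06-2X/def2-TZVP//B3LYP-D3(BJ)/def2-SVP in the gas phase. Set against B3LYP-D3(BJ)/def2-SVP, M06-2X/def2-TZVP//B3LYP-D3(BJ)/def2-SVP raises the barrier, counted from the separated molecules, by 10.5 kcal/mol, both in electronic energy in the gas phase.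

The other single point brings a 99.6 kcal/mol barrier in electronic energy above the separated molecules at ωB97M-V/def2-TZVP//B3LYP-D3(BJ)/def2-SVP in the gas phase. For the whole step it brings a 25.6 kcal/mol reaction energy in electronic energy between the separate, relaxed molecules of the two sides at ωB97M-V/def2-TZVP//B3LYP-D3(BJ)/def2-SVP in the gas phase. Set against B3LYP-D3(BJ)/def2-SVP, ωB97M-V/def2-TZVP//B3LYP-D3(BJ)/def2-SVP raises the barrier, counted from the separated molecules, by 12.2 kcal/mol, both in electronic energy in the gas phase.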